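Which numbers can be quoted as the barrier of the step below, and what does each one count?

The reactant `C[C@:5]1(Oc2ccccc2)[CH2:3][O:4][C:7]1=O` is built around a four-membered ring. C5 carries a methyl group and a phenoxy group, and it is bonded to the methylene carbon C3 and to the carbonyl carbon C7. O4 is the ring oxygen and links C3 to C7. The step as drawn is `C[C@:5]1(Oc2ccccc2)[CH2:3][O:4][C:7]1=O>>C[C:5](Oc1ccccc1)=[C:7]=O.[CH2:3]=[O:4]`. Two bonds break, C5-C3 and O4-C7. C5-C7 rises to a double bond, and C3-O4 rises to a double bond. C5 keeps its methyl and phenoxy groups, and C7 keeps its carbonyl oxygen.

As drawn, from left to right, this step is a [2+2] cycloreversion of a beta-lactone to a ketene and a carbonyl compound.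

How high is the saddle point of this step, and how does the figure move as one kind of energy replaces another? Here the level is ωB97M-V/def2-TZVP//B3LYP-D3(BJ)/def2-SVP in the gas phase, energies are told in electronic energy and a barrier is measured from the reactant at its lowest located minimum, save where something else is named. The bare starting figure for the step is a barrier of 63.6 kcal/mol in electronic energy above the reactant at its lowest located minimum at ωB97M-V/def2-TZVP//B3LYP-D3(BJ)/def2-SVP in the gas phase.

Zero-point energy is the first term to enter, and with it the step has a barrier of 60.0 kcal/mol in electronic energy with zero-point energy above the reactant at its lowest located minimum at ωB97M-V/def2-TZVP//B3LYP-D3(BJ)/def2-SVP in the gas phase.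

The enthalpy of activation is the enthalpy of the saddle point minus that of the reactant, with the vibrational, rotational and translational heat terms included beside the zero-point energy. For this step the calculation finds a barrier of 60.6 kcal/mol in enthalpy above the reactant at its lowest located minimum at ωB97M-V/def2-TZVP//B3LYP-D3(BJ)/def2-SVP in the gas phase.

Free energy in its harmonic form comes next, as a barrier of 59.1 kcal/mol in free energy (harmonic, 1 atm) above the reactant at its lowest located minimum at ωB97M-V/def2-TZVP//B3LYP-D3(BJ)/def2-SVP in the gas phase. Treating the low modes after Grimme brings a barrier of 59.5 kcal/mol in free energy (low modes after Grimme, 1 atm) above the reactant at its lowest located minimum at ωB97M-V/def2-TZVP//B3LYP-D3(BJ)/def2-SVP in the gas phase.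

What remains is the standard state. With the other standard state, the harmonic treatment gives a barrier of 59.1 kcal/mol in free energy (harmonic, 1 M) above the reactant at its lowest located minimum at ωB97M-V/def2-TZVP//B3LYP-D3(BJ)/def2-SVP in the gas phase. The low modes after Grimme at that same standard state give a barrier of 59.5 kcal/mol in free energy (low modes after Grimme, 1 M) above the reactant at its lowest located minimum at ωB97M-V/def2-TZVP//B3LYP-D3(BJ)/def2-SVP in the gas phase.

Where does the step lead?

The path has a reaction energy of 40.5 kcal/mol in electronic energy between the minima at the two ends of the path at ωB97M-V/def2-TZVP//B3LYP-D3(BJ)/def2-SVP in the gas phase.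

It also has a reaction energy of 36.8 kcal/mol in electronic energy between the minima at the two ends of the path at B3LYP-D3(BJ)/def2-SVP in the gas phase.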